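On the left of `CCC[C:6]#[N+:3][S-:7].FC(F)(F)[C:9]#[CH:5]>>CCC[c:6]1[n:3][s:7][cH:5][c:9]1C(F)(F)F`, C6 carries a propyl chain and is joined to N3, which bears the formal positive charge and links C6 to S7, the atom with the formal negative charge. In the second molecule, C9 carries the trifluoromethyl group and C5 carries a hydrogen, and these two atoms are joined by a triple bond. As drawn, from left to right, this step is a 1,3-dipolar cycloaddition of a nitrile sulfide to an alkyne. C6-C9 and S7-C5 are the two new bonds. The product `CCCc1nscc1C(F)(F)F` holds a five-membered ring with the propyl chain and the trifluoromethyl group on neighbouring ring carbons.

The forecaster reasoned that the dipole would be soft and high-lying and that its occupied frontier orbital would govern the reaction. It reasoned that the trifluoromethyl group would lower the acceptor orbital of the alkyne. It expected an early transition state that would ask for slight distortion of either partner. The forecaster argued that two pi bonds would be traded for two sigma bonds. It judged the dipole to be a high-energy species with a weak nitrogen-sulfur link, and it expected the new ring to make the step downhill.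

For all that follows, the level is ωB97M-V/def2-TZVP//B3LYP-D3(BJ)/def2-SVP in the gas phase and the energies are given in electronic energy, unless something else is named; a barrier is counted from the separated molecules. The calculation arrives at a barrier in electronic energy above the separated molecules at ωB97M-V/def2-TZVP//B3LYP-D3(BJ)/def2-SVP in the gas phase that comes to 5.7 kcal/mol. The blind forecast of 11.0 kcal/mol for the barrier in electronic energy above the separated molecules at ωB97M-V/def2-TZVP//B3LYP-D3(BJ)/def2-SVP in the gas phase was 5.3 kcal/mol too high. With zero-point energy included, the step has a barrier in electronic energy with zero-point energy above the separated molecules at ωB97M-V/def2-TZVP//B3LYP-D3(BJ)/def2-SVP in the gas phase that comes to 6.3 kcal/mol. Enthalpy is the next kind of energy, with a barrier in enthalpy above the separated molecules at ωB97M-V/def2-TZVP//B3LYP-D3(BJ)/def2-SVP in the gas phase that comes to 6.1 kcal/mol. Harmonic free energy then brings a barrier in free energy (harmonic, 1 atm) above the separated molecules at ωB97M-V/def2-TZVP//B3LYP-D3(BJ)/def2-SVP in the gas phase that comes to 18.1 kcal/mol.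

The treatment of low modes after Grimme gives each vibration an entropy between that of a harmonic oscillator and that of a free rotor, closer to the rotor the softer the vibration, while zero-point energy and enthalpy stay harmonic. This treatment yields a barrier in free energy (low modes after Grimme, 1 atm) above the separated molecules at ωB97M-V/def2-TZVP//B3LYP-D3(BJ)/def2-SVP in the gas phase that comes to 18.9 kcal/mol. The standard state is the remaining choice. On the molar standard state, the harmonic treatment offers a barrier in free energy (harmonic, 1 M) above the separated molecules at ωB97M-V/def2-TZVP//B3LYP-D3(BJ)/def2-SVP in the gas phase that comes to 16.2 kcal/mol. The low-mode treatment on that state offers a barrier in free energy (low modes after Grimme, 1 M) above the separated molecules at ωB97M-V/def2-TZVP//B3LYP-D3(BJ)/def2-SVP in the gas phase that comes to 17.0 kcal/mol.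

The step leads to the ring. The two sides show a -92.0 kcal/mol reaction energy in electronic energy between the separate, relaxed molecules of the two sides at ωB97M-V/def2-TZVP//B3LYP-D3(BJ)/def2-SVP in the gas phase. The blind forecast of -68.0 kcal/mol for the reaction energy in electronic energy between the separate, relaxed molecules of the two sides at ωB97M-V/def2-TZVP//B3LYP-D3(BJ)/def2-SVP in the gas phase was 24.0 kcal/mol too high. The path has a -85.9 kcal/mol reaction energy in electronic energy between the minima at the two ends of the path at ωB97M-V/def2-TZVP//B3LYP-D3(BJ)/def2-SVP in the gas phase. It also has a -79.3 kcal/mol reaction energy in electronic energy between the minima at the two ends of the path at B3LYP-D3(BJ)/def2-SVP in the gas phase.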